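A: The bonds to name in `N#C[C:2]1(C#N)[CH2:9][N:7]1c1ccc(-c2ccccc2)cc1>>N#C[C-:2](C#N)[N+:7](c1ccc(-c2ccccc2)cc1)=[CH2:9]` are few. C2-C9 breaks. No bond forms between atoms that stood apart. N7-C9 rises to a double bond.

B: What stays where it was?

A: The two cyano groups stay on C2, and the aryl group stays on N7. C9 ends up as a methylene end.

B: And the charges as drawn?

A: The reactant carries no formal charge. The product has a formal negative charge on C2 and a formal positive charge on N7. The three-membered ring of the reactant is gone in the product.

A: The step drawn here, read from left to right, is a ring opening of an aziridine to an azomethine ylide.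

B: Then three things are open. How high does the saddle point stand above the reactant? Does that height change when the energy is taken again on the same geometries? And where does the path end, above its start or below it?

A: Take the height. The level is ωB97M-V/def2-TZVP//B3LYP-D3(BJ)/def2-SVP in the gas phase and the energies are given in electronic energy, unless something else is named; a barrier is counted from the reactant at its lowest located minimum. This step meets a barrier in electronic energy above the reactant at its lowest located minimum at ωB97M-V/def2-TZVP//B3LYP-D3(BJ)/def2-SVP in the gas phase that comes to 32.2 kcal/mol.

B: Keep the geometries and change the method. What do the other levels give?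

A: On the geometries optimised at B3LYP-D3(BJ)/def2-SVP, the saddle point's and those of the minima on both sides, the barrier in electronic energy above the reactant at its lowest located minimum in the gas phase comes to 24.2 kcal/mol at B3LYP-D3(BJ)/def2-SVP, 24.7 kcal/mol at B3LYP-D3(BJ)/def2-TZVP, 32.1 kcal/mol at M06-2X/6-311+G(d,p), 32.2 kcal/mol at M06-2X/def2-TZVP and 32.2 kcal/mol at ωB97M-V/def2-TZVP.

B: Now measure each one against the level that gave the geometries. What happens with the same method and the other basis set?

A: In electronic energy in the gas phase, the change from B3LYP-D3(BJ)/def2-SVP to B3LYP-D3(BJ)/def2-TZVP//B3LYP-D3(BJ)/def2-SVP moves the barrier, counted from the reactant at its lowest located minimum, by 0.5 kcal/mol, which counts as about the same.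

B: And the first of the two other pairings?

A: In electronic energy in the gas phase, the change from B3LYP-D3(BJ)/def2-SVP to M06-2X/6-311+G(d,p)//B3LYP-D3(BJ)/def2-SVP raises the barrier, counted from the reactant at its lowest located minimum, by 7.9 kcal/mol.

B: The last one?

A: In electronic energy in the gas phase, the change from B3LYP-D3(BJ)/def2-SVP to M06-2X/def2-TZVP//B3LYP-D3(BJ)/def2-SVP raises the barrier, counted from the reactant at its lowest located minimum, by 8.1 kcal/mol.

B: That leaves the far end of the path, with the open chain of C2, N7 and C9. What separates it from the reactant?

A: The step has a 6.2 kcal/mol reaction energy in electronic energy between the minima at the two ends of the path at ωB97M-V/def2-TZVP//B3LYP-D3(BJ)/def2-SVP in the gas phase. The geometry's own level has a -1.9 kcal/mol reaction energy in electronic energy between the minima at the two ends of the path at B3LYP-D3(BJ)/def2-SVP in the gas phase.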